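The step to read is this one. `[Pd:1]([C@H:5](C(OC)=O)[CH2:3]c1cccc2[nH]cc(c12)SCC(=O)N(C)Cc1ccccc1)([Br:2])<-[P:6](C(C)(C)C)(C(C)(C)C)C(C)(C)C>>[PdH:1]<-1(<-[CH:3](=[CH:5]1C(OC)=O)c1c2c(SCC(N(C)Cc3ccccc3)=O)c[nH]c2ccc1)([Br:2])<-[P:6](C(C)(C)C)(C(C)(C)C)C(C)(C)C` Begin at the far end of the starting complex, at the benzyl group. Its methylene sits on an amide nitrogen that also carries a methyl group. The amide carbonyl leads through a second methylene to a sulfur atom, and that sulfur sits on the pyrrole ring of an indole whose nitrogen still bears its hydrogen. The benzene ring of the indole carries C3, which holds H3 and is bonded to C5. C5 bears a methyl ester and is bonded to Pd1, where the walk ends. The origin of energies and coordinates is the neural network potential OrbMol v2. At the start Pd1 bears tri-tert-butylphosphine and bromide. What happens here is a beta-hydride elimination at palladium. By the drawing, Pd1-H3 forms, and C3-H3 breaks; C3 joins Pd1 as part of the bound alkene.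

Is H3 already in contact with the metal at the start? The drawing omits it, but at the start H3 and C3 are already held by Pd1, an agostic contact. Which atoms lie opposite each other on Pd1? On Pd1, C5 lies opposite P6 at the start and the former H3 opposite Br2 at the end, and no rearranged form was calculated. How do the groups on the alkene lie? The bound alkene ends with its two groups on opposite sides of the double bond.

Follow the moving hydrogen first. C3-H3 goes from 1.21 Å in the starting form to 1.67 Å at the top of the barrier. At the top of the barrier Pd1-H3 is 1.55 Å, in the final form 1.51 Å. The carbon framework comes next. Pd1-C3 passes from 2.32 Å in the starting form to 2.28 Å at the top of the barrier. Pd1-C5 measures 2.15 Å at the top of the barrier, against 2.04 Å in the starting form and 2.30 Å in the final form. C5-C3 runs from 1.48 Å in the starting form to 1.41 Å at the top of the barrier and to 1.36 Å in the final form. The two ligands complete the picture. Pd1-Br2 is 2.45 Å in the starting form, 2.52 Å at the top of the barrier and 2.57 Å in the final form. In the starting form Pd1-P6 is 2.41 Å, at the top of the barrier 2.35 Å, in the final form 2.30 Å.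

OrbMol v2 approximates ωB97M-V/def2-TZVPD, and a small network trained at this level on similar steps corrected its electronic energies. Which term is missing from these energies? Zero-point energy is left out of the electronic energies, while a hydrogen moves in this step. The zero is the starting minimum, with gas-phase electronic energy, unless noted. The path has a climb of 3.1 kcal/mol in electronic energy to the saddle point and a free energy barrier of 2.1 kcal/mol at 298 K and one atmosphere (low modes after Grimme). The path was followed from a single starting conformer. The second minimum sits 2.0 kcal/mol below the first in electronic energy. The thermal terms were taken from the uncorrected potential. With those terms added, the free energy of the step at 298 K comes to -1.8 kcal/mol.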